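The reactant `C[C-:9]=[N+:1]=[CH:3][N:2]=[C:8]=N` is an open chain. At one end stands C9, which carries a methyl group and a formal negative charge. C9 is drawn with a double bond to N1, which bears the formal positive charge. N1 is joined by another drawn double bond to C3, a carbon with one hydrogen. C3 is linked by a single bond to N2, and N2 by a double bond to C8. The chain ends there: C8 carries, through a further double bond, a terminal nitrogen with one hydrogen.

The product `[H]/N=[C:8]1/[C:9](C)=[N:1][CH:3]=[N:2]1` is a ring of five atoms as drawn. It holds C8, C9, N1, C3 and N2. The methyl group is still on C9, and the terminal nitrogen with its hydrogen now hangs outside the ring, doubly bonded to C8.

What has to happen can be read from the two drawings. C8-C9 forms, and this one new bond joins the two ends of the chain. C8-N2 drops to a single bond. C3-N2 rises to a double bond. C3-N1 drops to a single bond. The formal charges on C9 and N1 are gone in the product. At the transition state the reacting atoms form a ring of five atoms.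

Several things are open. How distant are C8 and C9 where the bond changes start, and what is the energy there? Where on the path does the transition state lie? How high is the barrier? Does the ring close in one go or with a pause on the way?

Two conventions are needed for what comes next. On energies, barriers are counted from the minimum at the reactant end of the path; unless something else is named they are given in electronic energy, in the gas phase, at B3LYP-D3(BJ)/def2-SVP. On bonding, by bond order is meant the Wiberg bond order in the IAO basis.

The place to look at the start of the stretch is the gap between the two chain ends. In the calculation, at 1% of the stretch of the path in which the bonds change the electronic energy at B3LYP-D3(BJ)/def2-SVP in the gas phase is 11.8 kcal/mol above the minimum at the reactant end of the path, with C8-C9 at 2.68 Å (bond order 0.10).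

The next question is where the top of the profile stands. Along the computed path, the transition state comes at 27% of the stretch of the path in which the bonds change. As a verdict on its position, judged by how far the bond changes have come, the transition state is early.

How high is that top? The path's own level gives a barrier of 16.4 kcal/mol in electronic energy above the minimum at the reactant end of the path at B3LYP-D3(BJ)/def2-SVP in the gas phase. Single-point energies on the same geometries yield a barrier of 12.7 kcal/mol in electronic energy above the minimum at the reactant end of the path at ωB97M-V/def2-TZVP//B3LYP-D3(BJ)/def2-SVP in the gas phase.

Is there a resting place between the chain and the ring? For the profile as a whole, the path runs in one stage.

How far along is the new bond when it has made its way to the midpoint of its change? By the computed bond orders, C8-C9 reaches half of its change at 47% of the stretch of the path in which the bonds change.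

What remains is to look at the distance between C8 and C9 beyond the transition state, near the middle of the stretch, and at the energy that goes with it. There, at 50% of the stretch of the path in which the bonds change the electronic energy at B3LYP-D3(BJ)/def2-SVP in the gas phase is 8.0 kcal/mol above the minimum at the reactant end of the path, with C8-C9 at 2.13 Å (bond order 0.54).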